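How much does the barrier of this ring opening depend on the kind of calculation, and what do I allow for on a next step of its class?

Let us start with the drawing, `C=[C:7]1[CH-:5][C@@H:4](C)[N@+:9]1(C)N>>C=[C:7](/[CH:5]=[CH:4]/C)[N:9](C)N`, and with what sits on its reacting atoms: N9 carries a methyl group, an amino group and the formal positive charge, C4 carries a methyl group and one hydrogen, C5 carries one hydrogen and the formal negative charge, and C7 carries an exocyclic methylene group. A carbon-nitrogen bond breaks and a carbon-carbon single bond becomes a double bond: this step and the other members of its class, steps that start from one molecule, taken from a public data set and computed anew, share this pattern of bonds. The class takes in which changing bonds share an atom and leaves out all else in a structure; in size the members go up to 10 non-hydrogen atoms.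

Now take the reactant atom by atom: it is a four-membered ring made of N9, C4, C5 and C7. In this step N9-C4 breaks, and that opens the ring. C5-C4 rises to a double bond in the same step. The product is an open chain with no formal charge on any atom. Its new double bond is drawn trans, with the methyl group of C4 across from C7. N9 is now a neutral nitrogen with three single bonds, to C7, to its methyl group and to its amino group. C4 and N9, both drawn as stereocentres in the reactant, are stereocentres no longer.

Geometries from B3LYP-D3(BJ)/def2-SVP; on them electronic energies in the gas phase, barriers from the minimum at the reactant end of the path. This step's barrier is 5.8 kcal/mol at B3LYP/def2-SVP and 6.4 kcal/mol at B3LYP-D3(BJ)/def2-SVP: it moves by +0.6 kcal/mol. Of its class 87 steps are computed alike: for them that move has a median of +0.2 kcal/mol, and eight of ten lie between -0.1 kcal/mol and +0.5 kcal/mol: this step lies over the upper end of that span. The class's median move is small, +0.2 kcal/mol, so it is the allowance that counts; take the barrier at B3LYP/def2-SVP of a next step computed alike and add the median of its class; the barrier at B3LYP-D3(BJ)/def2-SVP should lie within 0.3 kcal/mol of that: of the steps counted, eight of ten or more bear that out. With nothing added this step's barriers at B3LYP/def2-SVP and at B3LYP-D3(BJ)/def2-SVP lie 0.6 kcal/mol apart; the sum with the median, 6.0 kcal/mol, is 0.4 kcal/mol off, outside the allowance. This step is one of the 87 steps counted.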